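`C[N+:8]([CH-:7][C:2](C1CCC1)=[CH2:5])=[CH2:1]`

Which bonds are made and broken among C1, C5, N8, C2 and C7 is read from the drawing: `C[N+:8]([CH-:7][C:2](C1CCC1)=[CH2:5])=[CH2:1]>>C[N:8]1[CH:7]=[C:2](C2CCC2)[CH2:5][CH2:1]1`. The step drawn here, read from left to right, is a 1,5-electrocyclisation of a C-vinyl azomethine ylide. The reactant is overall neutral and carries two formal charges. N8 bears the positive charge, a methyl group and a double bond to the methylene carbon C1. C7 bears the negative charge and one hydrogen, and it is joined to N8 and to C2. C2 carries a cyclobutyl group and a double bond to the methylene carbon C5. The product is an uncharged dihydropyrrole, a five-membered ring of one nitrogen and four carbons. C1-C5 forms as the one new bond and closes this ring between the two methylene ends, and the drawing shows no bond gone outright. N8-C1 drops to a single bond, and C2-C5 drops to a single bond as well. C7-C2 rises to a double bond, which places the cyclobutyl group on an alkene carbon of the ring. N8 ends with three single bonds, to the methyl group, to C1 and to C7, and it carries no formal charge.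
Only the level of the energy changes: the geometries are those of B3LYP-D3(BJ)/def2-SVP; the energies are electronic, in the gas phase; each reaction energy is taken between the reactant and the product, each at its lowest located minimum. From M06-2X/def2-TZVP to ωB97M-V/def2-TZVP this step's reaction energy goes from -41.6 kcal/mol to -45.1 kcal/mol, a shift of -3.5 kcal/mol. Over 124 counted steps of this class, the same change of level shifts the reaction energy by -3.5 kcal/mol in the median, by -4.4 kcal/mol to -2.1 kcal/mol in eight of ten; this step, one of those counted, lies inside that span. For a further step of this class, the estimate of the reaction energy at ωB97M-V/def2-TZVP is the value at M06-2X/def2-TZVP less 3.5 kcal/mol; the margin is 1.4 kcal/mol (how far the span above reaches from its median); that margin is on the change of level alone. Worked on this step, -41.6 kcal/mol less 3.5 kcal/mol makes -45.1 kcal/mol: the value at ωB97M-V/def2-TZVP, to the tenth.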